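What sits on and next to the reacting atoms in `C1CC1[N+:2](=[CH2:6])[O-:3].CC(=O)[C:7]#[CH:9]>>CC(=O)[C:7]1=[CH:9][O:3][N:2](C2CC2)[CH2:6]1`? You find a cyclopropyl group on the nitrogen N2, which also carries the oxygen O3 and the methylene carbon C6, and an acetyl group on the alkyne carbon C7, while its partner C9 bears one hydrogen. As drawn, from left to right, this step is a 1,3-dipolar cycloaddition of a nitrone to an alkyne. Now the nitrone, `[CH2:6]=[N+:2]([O-:3])C1CC1`: N2 has a formal positive charge, O3 a formal negative one, and C6, with its two hydrogens, is joined to N2 by a double bond. The other molecule, `[CH:9]#[C:7]C(C)=O`, is a ketone whose carbonyl carbon is attached directly to C7. Which bonds must change? Two bonds form: C6-C7 forms between the methylene end of the nitrone and the alkyne carbon bearing the acetyl group, and O3-C9 forms between the oxygen and the terminal alkyne carbon. C6-N2 drops to a single bond, and C7-C9, a triple bond in the alkyne, is a double bond in `CC(=O)[C:7]1=[CH:9][O:3][N:2](C2CC2)[CH2:6]1`. What does that product contain? It has a five-membered ring of O3, N2, C6, C7 and C9, and N2 and O3 carry no formal charge there. Every structure stays as optimised in the gas phase; a solvent model changes the energy alone; each barrier stands above the separated molecules; the level is B3LYP-D3(BJ)/def2-SVP throughout, and the kind of energy is electronic. This step has a barrier of 4.2 kcal/mol in the gas phase and one of 6.8 kcal/mol in a conductor-like polarizable continuum model of acetonitrile; the shift with the change of medium is +2.6 kcal/mol. In the class as counted, 473 steps, the shift of the barrier has +3.8 kcal/mol as its median and +2.3 kcal/mol to +5.1 kcal/mol as the span of eight in ten; this step, itself counted, lies within that span. For a further step that belongs to this class, the barrier in the conductor-like model of acetonitrile is estimated as the one in the gas phase plus 3.8 kcal/mol, plus or minus 1.5 kcal/mol (so far does the span reach from its median); what the margin covers is the shift's spread among the counted steps, not a model's error. For the step at hand, 4.2 kcal/mol plus 3.8 kcal/mol gives 8.0 kcal/mol, while the conductor-like model of acetonitrile gives 6.8 kcal/mol; the two lie 1.2 kcal/mol apart, inside the margin; without the 3.8 kcal/mol of the rule the gap is 2.6 kcal/mol.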